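As someone who makes molecules, I go to the substituents. In `Cl[C:6]#[N+:2][N-:7]c1ccccc1` the chlorine sits on C6. N2, next to it, carries the formal plus charge and has no group of its own, and N7 carries the formal minus charge and the phenyl ring. In `c1cc([C:9]#[CH:1])ccn1` the pyridine ring sits on C9, and C1 is the bare alkyne end with its one hydrogen. The structure on the right of the arrow is `Cl[c:6]1[n:2][n:7](-c2ccccc2)[c:9](-c2ccncc2)[cH:1]1`: chlorine still on C6, phenyl still on N7, pyridine ring still on C9, and C1 still holding its hydrogen.

The step drawn here, read from left to right, is a 1,3-dipolar cycloaddition of a nitrile imine to an alkyne.

Two bonds form: C6-C1 and N7-C9. So the carbon with the chlorine ends up joined to the alkyne carbon with the hydrogen, and the nitrogen with the phenyl ring ends up joined to the carbon with the pyridine ring. C1-C9 is drawn as a triple bond in the alkyne and as a ring bond in the product. C6-N2 is drawn triple on the left and as a ring bond on the right. The product holds a new five-membered ring.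

Two conventions come ahead of any numbers. What follows is electronic energy at B3LYP-D3(BJ)/def2-SVP in the gas phase wherever nothing else is named, with each barrier counted from the complex of the two partners. The bond orders are of Wiberg's kind, in the IAO basis and the charges are IAO charges.

How high is the climb? The climb comes out as a 5.3 kcal/mol barrier in electronic energy above the complex of the two partners at B3LYP-D3(BJ)/def2-SVP in the gas phase, beside an 8.8 kcal/mol barrier in electronic energy above the complex of the two partners at ωB97M-V/def2-TZVP//B3LYP-D3(BJ)/def2-SVP in the gas phase.

Where does the transition state lie? The transition state lies at 13% of the stretch of the path in which the bonds change.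

What share of their change in bond order have the two forming bonds made there? The two forming bonds have made 11% of their change in bond order at the transition state, on average: by that measure (under 40% early, over 60% late) it is early; where it lies on the way, in per cent of the stretch, is another measure.

The path has a single stage.

Now look at C6-C1 and N7-C9 again. 50% into the stretch of the path in which the bonds change, the electronic energy at B3LYP-D3(BJ)/def2-SVP in the gas phase stands at 18.3 kcal/mol below the complex of the two partners; C6-C1 is 1.63 Å long (bond order 0.92), N7-C9 is 2.39 Å long (0.38).

Do C6-C1 and N7-C9 change together or one after the other? Along the path N7-C9 lags behind C6-C1. Bond by bond, C6-C1 is half changed at 36% of the stretch of the path in which the bonds change, and N7-C9 is half changed at 68% of that stretch.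

Take C6-C1 and N7-C9 once more. 97% into the stretch of the path in which the bonds change, the electronic energy at B3LYP-D3(BJ)/def2-SVP in the gas phase stands at 80.4 kcal/mol below the complex of the two partners; C6-C1 is 1.45 Å long (bond order 1.23), N7-C9 is 1.45 Å long (1.14).

The point at 97% of that stretch is not the path's end: its energy stands 22.6 kcal/mol above the minimum at the product end of the path. Over the whole path the calculation has a reaction energy of -103.0 kcal/mol in electronic energy between the minima at the two ends of the path at B3LYP-D3(BJ)/def2-SVP in the gas phase.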